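`CO[CH2:5][CH2:3][O:1][CH:8]=[O:9]`

Six atoms carry the whole change at the saddle point: H5, C5, C3, O1, C8 and O9 form the ring of reacting atoms there. What do the drawn structures say before any number is asked for? The reactant `CO[CH2:5][CH2:3][O:1][CH:8]=[O:9]` is a formate ester. Its alkyl oxygen O1 is bonded to the methylene carbon C3, and the neighbouring carbon C5 bears a methoxy group and the hydrogen H5. The products are `CO[CH:5]=[CH2:3]` and `[O:1]=[CH:8][OH:9]`. Reading one side against the other gives the list of changes. H5-C5 breaks and C3-O1 breaks. H5-O9 forms, and the hydrogen ends on what was the carbonyl oxygen. C5-C3 rises to a double bond. Within the formate part, O1-C8 rises to a double bond and C8-O9 drops to a single bond, so the two oxygen atoms exchange their roles.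

A sceptic wants to know what an energy means before reading one. On that point, the level is B3LYP-D3(BJ)/def2-SVP in the gas phase and the energies are given in electronic energy, unless something else is named; a barrier is counted from the reactant at its lowest located minimum. All geometries, the saddle point and the minima on both sides, were optimised there, and every other level is a single point on them.

How high is the saddle point above the ester at the geometry's own level? The optimised structures yield a 51.2 kcal/mol barrier in electronic energy above the reactant at its lowest located minimum at B3LYP-D3(BJ)/def2-SVP in the gas phase. And where do the separated products lie? The calculation finds a 14.6 kcal/mol reaction energy in electronic energy between the separate, relaxed molecules of the two sides at B3LYP-D3(BJ)/def2-SVP in the gas phase.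

How does the number depend on the level that is named with it? Take the other basis set under the same name of functional: in electronic energy in the gas phase, the change from B3LYP-D3(BJ)/def2-SVP to B3LYP-D3(BJ)/6-31G(d)//B3LYP-D3(BJ)/def2-SVP raises the barrier, counted from the reactant at its lowest located minimum, by 2.4 kcal/mol. The products then stand at an 18.3 kcal/mol reaction energy in electronic energy between the separate, relaxed molecules of the two sides at B3LYP-D3(BJ)/6-31G(d)//B3LYP-D3(BJ)/def2-SVP in the gas phase.

What does the next level with the geometry's own basis set do? Here in electronic energy in the gas phase, the change from B3LYP-D3(BJ)/def2-SVP to PBE0-D3(BJ)/def2-SVP//B3LYP-D3(BJ)/def2-SVP raises the barrier, counted from the reactant at its lowest located minimum, by 2.1 kcal/mol. Its companion number is a 17.1 kcal/mol reaction energy in electronic energy between the separate, relaxed molecules of the two sides at PBE0-D3(BJ)/def2-SVP//B3LYP-D3(BJ)/def2-SVP in the gas phase.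

Two further levels share one functional name and differ in basis set. For one of them, in electronic energy in the gas phase, the change from B3LYP-D3(BJ)/def2-SVP to M06-2X/6-31G(d)//B3LYP-D3(BJ)/def2-SVP raises the barrier, counted from the reactant at its lowest located minimum, by 10.4 kcal/mol. For the other, in electronic energy in the gas phase, the change from B3LYP-D3(BJ)/def2-SVP to M06-2X/def2-TZVP//B3LYP-D3(BJ)/def2-SVP raises the barrier, counted from the reactant at its lowest located minimum, by 6.3 kcal/mol. Their reaction energies are a 20.1 kcal/mol reaction energy in electronic energy between the separate, relaxed molecules of the two sides at M06-2X/6-31G(d)//B3LYP-D3(BJ)/def2-SVP in the gas phase and a 12.4 kcal/mol reaction energy in electronic energy between the separate, relaxed molecules of the two sides at M06-2X/def2-TZVP//B3LYP-D3(BJ)/def2-SVP in the gas phase.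

One level remains, and for it in electronic energy in the gas phase, the change from B3LYP-D3(BJ)/def2-SVP to ωB97M-V/def2-TZVP//B3LYP-D3(BJ)/def2-SVP raises the barrier, counted from the reactant at its lowest located minimum, by 3.5 kcal/mol. For the products it gives an 11.7 kcal/mol reaction energy in electronic energy between the separate, relaxed molecules of the two sides at ωB97M-V/def2-TZVP//B3LYP-D3(BJ)/def2-SVP in the gas phase.

Which barrier, then, belongs to which name? Set side by side, with the saddle point and the minima on both sides kept as optimised at B3LYP-D3(BJ)/def2-SVP, the barrier in electronic energy above the reactant at its lowest located minimum in the gas phase comes to 51.2 kcal/mol at B3LYP-D3(BJ)/def2-SVP, 53.6 kcal/mol at B3LYP-D3(BJ)/6-31G(d), 61.6 kcal/mol at M06-2X/6-31G(d), 57.5 kcal/mol at M06-2X/def2-TZVP, 53.3 kcal/mol at PBE0-D3(BJ)/def2-SVP and 54.7 kcal/mol at ωB97M-V/def2-TZVP.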